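`C/[N:3]=[C:9](\C)[O:1][c:2]1ccccc1F>>C[N:3]([C:9](C)=[O:1])[c:2]1ccccc1F`

`C/[N:3]=[C:9](\C)[O:1][c:2]1ccccc1[N+](=O)[O-]>>C[N:3]([C:9](C)=[O:1])[c:2]1ccccc1[N+](=O)[O-]`

One class holds both reactions shown: taken from left to right as drawn, either one is a Chapman rearrangement.

Same in the fluoro member and the nitro member: one molecule on the left-hand side, one on the right-hand side, and the labelled atoms O1, C2, N3 and C9 in each. Left-hand side first. C2 is a carbon of a benzene ring and carries O1. O1 has a single bond to C9, C9 bears a methyl group and has a double bond to N3, and N3 bears a methyl group of its own. Now the right-hand side. N3 has three single bonds, to its methyl group, to C2 and to C9, and C9 has its double bond to O1. Read off for both members at once: C2-N3 is the new bond, C2-O1 is gone, O1-C9 rises to a double bond, and C9-N3 drops to a single bond. The one group changed is the ring substituent: a fluorine atom in the fluoro member, a nitro group in the nitro member. Note for later: on both sides of each reaction this group sits on the ring carbon next to C2, one atom away from C2 and on none of the labelled atoms.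

Which member has the lower, that is the more negative, reaction energy is said only for differences above 1.0 kcal/mol; structures are not part of the comparison: reactants and products are those of B3LYP-D3(BJ)/def2-SVP, and so are the harmonic frequencies; neither the level nor the medium changes: each number is a reaction energy at B3LYP-D3(BJ)/def2-SVP in the gas phase; both reaction energies are defined alike: the difference between the reactant and the product, each at its lowest located minimum, with the left-hand side subtracted; a molecule's zero-point-corrected energy takes in, beside the electronic energy, the energy that its harmonic vibrations keep at absolute zero.

For the reaction energy in electronic energy the calculation returns -21.9 kcal/mol for the fluoro member and -17.7 kcal/mol for the nitro member; the difference comes to 4.2 kcal/mol, and the lower value belongs to the fluoro member.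

Taken in the zero-point-corrected energy, the reaction energy is -21.2 kcal/mol in the fluoro member's case and -17.0 kcal/mol in the nitro member's: the fluoro member is lower in reaction energy by 4.2 kcal/mol.

The difference, the nitro member's reaction energy less the fluoro member's, is what a formal exchange would cost or give: the nitro member's reaction forwards together with the fluoro member's backwards.

Between electronic energy and the zero-point-corrected energy the shifts in reaction energy are +0.7 kcal/mol for the fluoro member, +0.7 kcal/mol for the nitro member; the difference is +4.2 kcal/mol both times: unchanged to the tenth.

In this class, where 178 pairs of 132 reactions are counted, the median sizes are 0.6 kcal/mol for the shift of a reaction energy and 0.1 kcal/mol for the change of a difference; in eight pairs out of ten the change stays at 0.2 kcal/mol or less; a lower member is named in electronic energy in 67 pairs; in the zero-point-corrected energy that member stays lower in 63, gives way in none, and the call is too close in 4; this pair is part of that count.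

Given a further pair from this class, take the difference as it stands in electronic energy and use that value in the zero-point-corrected energy: eight pairs out of ten stay within 0.2 kcal/mol; the lower member stays the lower in 63 of 67 pairs that can be ranked; the 0.1 kcal/mol of a difference compares with 0.6 kcal/mol for a reaction energy on its own: at least double; the accuracy of the harmonic treatment is not what these counts test.

In this pair the difference is the same to the tenth at both settings, within the rule's 0.2 kcal/mol; in electronic energy as in the zero-point-corrected energy, the lower reaction energy belongs to the fluoro member.

How often such an estimate holds was counted on some computed cases of the class; for further cases it may hold less often.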